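`COC(=O)[C:3]1=[C:4](C(F)(F)F)[N:7](C)[C:1](=[O:9])[C:8]1=O>>COC(=O)[C:3](/[C:4](C(F)(F)F)=[N:7]/C)=[C:8]=O.[C-:1]#[O+:9]`

`COC(=O)[C:3]1=[C:4](c2cccc(F)c2)[N:7](C)[C:1](=[O:9])[C:8]1=[O:6]>>COC(=O)[C:3](/[C:4](c1cccc(F)c1)=[N:7]/C)=[C:8]=[O:6].[C-:1]#[O+:9]`

The two reactions drawn here belong to one class: read from left to right, each is a loss of carbon monoxide from a pyrrole-2,3-dione to an imidoylketene.

One change separates the two structures: the trifluoromethyl member has a trifluoromethyl group on C4, and the 3-fluorophenyl member has a benzene ring there, bonded through one carbon, with fluorine at the meta position. Everything else is the same in both. Each reactant is a five-membered ring of one nitrogen and four carbons. Going round it: N7, C1, C8, C3, C4, back to N7. N7 carries a methyl group. C1 is a carbonyl carbon bearing O9, C8 is the neighbouring carbonyl carbon, and C3 carries the methyl ester. C3 and C4 share the ring's carbon-carbon double bond.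

Both reactions break the same two bonds: N7-C1 and C1-C8. That cuts C1 out of the ring, and it departs with O9 as carbon monoxide. C1-O9 rises to a triple bond. The four remaining ring atoms make an open chain. N7-C4 rises to a double bond, C3-C4 drops to a single bond, and C8-C3 rises to a double bond. C8 ends as the ketene carbon bonded to oxygen, and N7 and C4 as an imine.

Neither broken bond touches C4, the atom with the changed group: C4 is next to N7, an end of N7-C1, and its own ring bonds are N7-C4 and C3-C4. Each reaction gives carbon monoxide and an open-chain imidoylketene that keeps its member's group on C4.

The energies at both levels rest on the geometries optimised at B3LYP-D3(BJ)/def2-SVP; either member's barrier starts from the reactant at its lowest located minimum; the kind of energy and the medium stay the same throughout: electronic energy, in the gas phase; a gap is called only where it is larger than 1.0 kcal/mol.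

The trifluoromethyl member's barrier stands at 43.8 kcal/mol and the 3-fluorophenyl member's at 46.2 kcal/mol at B3LYP/def2-SVP: the trifluoromethyl member has the lower one, by 2.4 kcal/mol.

The trifluoromethyl member comes to a barrier of 43.3 kcal/mol at B3LYP-D3(BJ)/def2-SVP, the 3-fluorophenyl member to one of 45.4 kcal/mol; between the two lies a gap of 2.1 kcal/mol, the trifluoromethyl member being the lower.

The barriers move by -0.5 kcal/mol for the trifluoromethyl member and by -0.8 kcal/mol for the 3-fluorophenyl member between B3LYP/def2-SVP and B3LYP-D3(BJ)/def2-SVP; the gap between the two, counted as the 3-fluorophenyl member's barrier less the trifluoromethyl member's, changes from +2.4 kcal/mol to +2.1 kcal/mol, by 0.3 kcal/mol.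

Over 202 counted pairs, made of 139 reactions of this class, the same change of level moves a barrier by 0.6 kcal/mol in the median and a pair's gap by 0.2 kcal/mol, sizes without sign; eight of ten gaps move by 0.3 kcal/mol or less; counted over the 143 pairs whose gap is called at B3LYP/def2-SVP: the same order at B3LYP-D3(BJ)/def2-SVP in 136, the other order in none, too close to call in 7; this pair is among those counted.

As for a further pair of this class, take the gap at B3LYP/def2-SVP as the estimate of the gap at B3LYP-D3(BJ)/def2-SVP, usually to within 0.3 kcal/mol; a barrier by itself moves by 0.6 kcal/mol in the median, at least twice as far as a gap (0.2 kcal/mol); how true either level is lies outside these numbers.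

With 0.3 kcal/mol, the move of this pair's gap lies within the 0.3 kcal/mol that eight of ten keep; the order of the two holds, with the trifluoromethyl member the lower at B3LYP/def2-SVP as at B3LYP-D3(BJ)/def2-SVP.

How often such an estimate holds was counted on some computed cases of the class; for further cases it may hold less often.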